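`Cc1ccc(C[C:3]#[CH:4])cc1.Cl[B:7](Cl)[Cl:5]`

Look at the structures with me. The alkyne carbon C3 carries a methylene group, and that methylene leads to a benzene ring with a methyl group on its far side. Its neighbour C4 is the terminal carbon and keeps its one hydrogen. Across from the alkyne stands boron B7 with three chlorines, and one of them is labelled Cl5. Here is the step as drawn: `Cc1ccc(C[C:3]#[CH:4])cc1.Cl[B:7](Cl)[Cl:5]>>Cc1ccc(C/[C:3](=[CH:4]/[Cl:5])[B:7](Cl)Cl)cc1`.

As drawn, from left to right, this step is a haloboration of an alkyne, boron and the halogen adding to one side over four centres.

Which bonds must change? C3-B7 forms, C4-Cl5 forms and B7-Cl5 breaks, while C3-C4 is drawn triple on the left and double on the right.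

What would you foresee from these drawings alone? The forecaster reasoned that the empty orbital on boron would reach for the alkyne pi system. It reasoned that the gas phase would offer no support for a free vinyl cation and a free chloride. The forecaster concluded that the step would run in one stage through one transition state. The C3-B7 contact should build early, and the chlorine should leave B7 and close onto C4 later, once boron had grown tetracoordinate-like. So C3-B7 was expected to change before C4-Cl5. The transition state should sit centrally. The barrier above the complex should pay for a four-centre arrangement and for weakening a strong boron-chlorine bond.

Time to follow the path itself. What follows is electronic energy at B3LYP-D3(BJ)/def2-SVP in the gas phase wherever nothing else is named, with each barrier counted from the complex of the two partners. The bond orders are of Wiberg's kind, in the IAO basis.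

Take the atoms B7, C3, C4 and Cl5: at 26% of the stretch of the path in which the bonds change the electronic energy at B3LYP-D3(BJ)/def2-SVP in the gas phase is 19.9 kcal/mol above the complex of the two partners, with C3-B7 at 1.83 Å (bond order 0.50), C4-Cl5 at 2.58 Å (0.09), B7-Cl5 at 1.87 Å (0.90).

Where does the transition state lie? The transition state lies at 35% of the stretch of the path in which the bonds change.

How high does it stand? The calculation finds a 23.8 kcal/mol barrier in electronic energy above the complex of the two partners at ωB97M-V/def2-TZVP//B3LYP-D3(BJ)/def2-SVP in the gas phase. Beside that figure stands a 21.2 kcal/mol barrier in electronic energy above the complex of the two partners at B3LYP-D3(BJ)/def2-SVP in the gas phase. The blind forecast of 20.0 kcal/mol for the barrier in electronic energy above the complex of the two partners at B3LYP-D3(BJ)/def2-SVP in the gas phase was 1.2 kcal/mol too low, which counts as a hit.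

As for its place on the way, the blind forecast that the transition state would be central holds: the three forming and breaking bonds have made 41% of their change in bond order at the transition state, on average: by that measure (under 40% early, over 60% late) it is central; where it lies on the way, in per cent of the stretch, is another measure.

Do the bonds change together or one after the other? The blind forecast that C3-B7 would change before C4-Cl5 along the path holds: along the path C3-B7 changes before C4-Cl5. Bring in B7-Cl5: along the path C3-B7 changes before B7-Cl5, and along the path C4-Cl5 and B7-Cl5 change together.

And the overall shape of the change? The blind forecast that the path would run in one stage holds: along the path the bonds change in one stage.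

Now watch Cl5 between B7 and C4: at 99% of the stretch of the path in which the bonds change the electronic energy at B3LYP-D3(BJ)/def2-SVP in the gas phase is 9.3 kcal/mol below the complex of the two partners, with C3-B7 at 1.56 Å (bond order 0.95), C4-Cl5 at 1.77 Å (1.01), B7-Cl5 at 2.80 Å (0.07).

At 99% of that stretch the path is not yet at its end: the energy there lies 3.8 kcal/mol above the minimum at the product end of the path. The whole step comes out with a -13.1 kcal/mol reaction energy in electronic energy between the minima at the two ends of the path at B3LYP-D3(BJ)/def2-SVP in the gas phase.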